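At the saddle point of this step, does the acid hydrogen belong to the carboxylic acid oxygen or to the imine nitrogen? The reaction as drawn is `Fc1ccc(/[N:3]=[CH:4]/c2cccn2-c2ccc(C(F)(F)F)cc2)cc1.C/[CH:7]=[CH:5]/[N:1]1CCC[C@H]1[C:2](=O)[OH:11]>>C[C@@H:7]([C@H:4](c1cccn1-c1ccc(C(F)(F)F)cc1)[NH:3]c1ccc(F)cc1)/[CH:5]=[N+:1]1\CCC[C@H]1[C:2](=O)[O-:11]`. The change drawn is an addition of a proline enamine to an imine.

Read the drawing atom by atom. Two bonds form, C4-C7 and N3-H11, and one breaks, H11-O11. C4 is the imine carbon. It carries a pyrrole ring, whose nitrogen bears a phenyl ring with a trifluoromethyl group. N3 bears a fluorophenyl ring. C7 is the enamine carbon with the methyl group, and C5 joins it to N1, the ring nitrogen of proline. The carboxylic acid group sits on the ring carbon next to N1, with C2 as its carbon and O11 as the oxygen that holds H11. Between the two sides, N3-C4 becomes a single bond, C5-C7 drops to a single bond and N1-C5 becomes double.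

A drawing gives no distances, and it gives no energies. Three things have to be known. Where does H11 stand between O11 and N3 at the transition state? How far apart are C4 and C7 there? And what does the step cost?

Begin with H11. The reactant side has H11-O11 at 0.98 Å at the path's start. The saddle point has H11-O11 measuring 1.70 Å in the transition structure, beside N3-H11 of length 1.04 Å at the saddle point. The product side has N3-H11 of length 1.02 Å at the path's end.

Now the carbon-carbon contact. The saddle point shows C4-C7 of length 2.24 Å at the saddle, and the product side shows C4-C7 at 1.57 Å at the path's product end.

Distances alone give no measure of bonding, and a sceptic wants one. Here the bond orders are of Wiberg's kind, from GFN2-xTB. The saddle point has a bond order of 0.07 for H11-O11 in the transition structure and a bond order of 0.83 for N3-H11. The new carbon-carbon contact has a bond order of 0.30 for C4-C7.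

What of the bonds around these atoms, in the same structure? The two bonds at C5 show a bond order of 1.41 for C5-C7 and a bond order of 1.39 for N1-C5. The imine bond shows a bond order of 1.32 for N3-C4, and the carboxyl group shows a bond order of 1.43 for O11-C2.

Only the cost remains, and it needs a convention: the measure is gas-phase electronic energy, from the complex of both partners, if nothing else is said. Structures and energies were computed with a neural network potential, OrbMol v2.

How high is the step? The calculation finds an 18.1 kcal/mol barrier. And where does the product side stand? The step closes with a reaction energy of -1.2 kcal/mol, between the two end minima. The path began from one initial conformer. The potential imitates ωB97M-V with def2-TZVPD. A shift fitted to DFT on like steps lowered the energy of the saddle point by three tenths of a kcal/mol.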